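The forecaster could see the drawn structures and the bonds that change, and it could see no number of the calculation. What lay before it was this reaction: `CC(C)(C)O[C@:3](Oc1ccccc1)([N@H+:11](C[C@@H](O)CCN)[C@@H]1C[C@H](N)[C@@]2(CC[C@H](O)[C@H](O)CO2)[C@H](O)[C@H]1O)[O-:10].[nH:1]1cccc[c:4]1=[O:2]>>C1C[C@@]2([C@H](C[C@H]([C@@H]([C@H]2O)O)[N:11](C[C@H](CCN)O)[C@:3]([OH:10])(OC(C)(C)C)Oc2ccccc2)N)OC[C@@H](O)[C@H]1O.[n:1]1[c:4]([OH:2])cccc1`

What do the structures show? In the substrate, C3 carries O10 with a formal negative charge and N11 with a formal positive charge, and H11 sits on N11. C3 also bears a tert-butoxy group and a phenoxy group. In the pyridone, H1 sits on the ring atom N1, and O2 stands on C4. In the products, the former H1 sits on O10 and the former H11 sits on O2. The bonds O10-H1 and H11-O2 form, and N11-H11 and N1-H1 break. What happens here is a proton relay by way of 2-pyridone that turns a zwitterionic tetrahedral adduct into the neutral one.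

How high should the barrier be? The forecaster reasoned that charges separated on nearby atoms would be very unfavourable in the gas phase. It reasoned that a carbon bearing three oxygens should make N11 a very poor base. The alkoxide oxygen was expected to remain a far stronger base than the pyridone anion. The forecaster concluded that a slight reorganisation of the bridged ring should be almost all that had to be overcome.

What should the transition state look like? The forecaster reasoned that the alkoxide would be the strongest driving force. H1 was expected to be largely on O10 at the transition state. H11 should be less far over than H1. The forecaster pictured N11-H11 as stretched by the pull of O2.

What does the step cost? A neural network potential named OrbMol v2 provided coordinates and energies. The zero is the minimum at the start of the path, with gas-phase electronic energy; at the start of the path the molecules form a single complex. This step carries a reaction energy of 3.2 kcal/mol from start to end of the path, where the products lie together as one complex. The saddle point of this step presents an 8.5 kcal/mol barrier. The blind guess of 2.5 kcal/mol for the barrier lies 6.0 kcal/mol under the calculated value. The start is one located arrangement of the partners, in one conformer, which need not be the lowest.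

Where does H1 stand? GFN2-xTB gave the Wiberg bond orders. Two bond orders describe this proton at the transition state: an O10-H1 bond order of 0.68 in the transition state and an N1-H1 bond order of 0.17. The reactant has N1-H1 at 1.04 Å at the reactant end. The saddle point shows N1-H1 measuring 1.57 Å in the transition state and O10-H1 at 1.04 Å in the transition structure. The forecast of 1.12 Å for O10-H1 is 0.08 Å longer than the calculated value. The product has an O10-H1 distance of 1.00 Å at the path's product end.

And where does H11 stand? The calculation assigns an N11-H11 bond order of 0.52 in the transition state and an H11-O2 bond order of 0.36. Two bonds between heavier atoms belong beside these, with a C3-O10 bond order of 1.08 and an O2-C4 bond order of 1.29. On the pyridine side, the product has an H11-O2 length of 1.00 Å at the path's product end. The reactant holds this proton with an N11-H11 distance of 1.04 Å at the path's reactant end. The optimised saddle point shows H11-O2 measuring 1.29 Å in the transition state and N11-H11 at 1.22 Å in the transition state. The guess of 1.20 Å for N11-H11 is 0.02 Å shorter than the calculated value. The potential aims to copy ωB97M-V with def2-TZVPD. One shift fitted to DFT on similar steps lowered the energy of the saddle point by three tenths of a kcal/mol. Electronic energies contain no zero-point energy, while a hydrogen moves in this step.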